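As drawn, the groups at the reacting atoms can be read directly from `CC[C@:9]1(C=O)[CH2:7][C:3](=O)[O:5]1>>CC[C:9](C=O)=[O:5].O=[C:3]=[CH2:7]`. C9 carries an ethyl group and a formyl group, and its other two bonds go to C7 and O5, which leaves it with no hydrogen and makes it a stereocentre as drawn. C7 is a methylene carbon, with two hydrogens and no other group, and it stands between C9 and C3. C3 carries a carbonyl oxygen, which has no label, and it is also bonded to O5. O5 bears no group of its own and links C3 to C9. The reactant `CC[C@]1(C=O)CC(=O)O1` therefore holds a four-membered ring of three carbons and one oxygen, with the ester group built into the ring and the formyl group outside it, on the ring carbon that also holds the ethyl group.

The step drawn here, read from left to right, is a [2+2] cycloreversion of a beta-lactone to a ketene and a carbonyl compound.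

The two products are the carbonyl compound `CCC(=O)C=O` and the ketene `C=C=O`. The six carbon atoms of the reactant divide into four in the carbonyl compound and two in the ketene, and its three oxygen atoms divide into two and one.

Two ring bonds break in this step, C7-C9 and O5-C3, and they lie opposite each other in the ring. No bond forms between atoms that were apart in the reactant. The two remaining ring bonds stay and change their order instead: C7-C3 rises to a double bond, and C9-O5 rises to a double bond. The ring oxygen O5 therefore leaves with C9 and becomes a carbonyl oxygen, next to the formyl group, while C9 keeps its ethyl and formyl groups and is no longer a stereocentre. C7 keeps its two hydrogens and ends as the methylene end of the ketene. C3 keeps its carbonyl oxygen and ends as the central carbon of the ketene, with a double bond on either side. The structures give the bonds that change and the groups that stand beside them; how far each of the two breaking bonds has come at the saddle point is a matter for the calculation.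

A bond's progress is the share made of its change in Wiberg bond order from end to end of the path; the energies, electronic, in the gas phase, at B3LYP-D3(BJ)/def2-SVP, count from the minimum at the reactant end of the path. The step has a barrier of 52.1 kcal/mol and a reaction energy of +25.9 kcal/mol. The saddle point has C7-C9 at 2.32 Å (bond order 0.31) and O5-C3 at 1.77 Å (bond order 0.44). There the two breaking bonds have come 63% of their way on the mean; in its class, 143 steps computed alike, the median is 62% and eight of ten lie between 55% and 68%: this step lies inside that span. These steps split at their median reaction energy, +25.4 kcal/mol: the less uphill half has its saddle points at a median of 57%, the other half at 65%: in this class the bonds have come less far at the saddle points of the less uphill steps; this step is of the more uphill half. Over 87 classes computed alike the classes' saddle points lie at a median of 27% in the most downhill third of the classes, by their median reaction energies (-107.9 kcal/mol to -31.5 kcal/mol), of 39% in the middle third and of 51% in the third at the uphill end (-9.5 kcal/mol to +39.7 kcal/mol); this step's class, at +25.4 kcal/mol, stands in the last third; for related steps textbooks know this direction, the more downhill the earlier the saddle point, as the Hammond postulate. Eight of ten or more of the steps of this step's class keep within 7 points of its median; allow for as much on a next step of the class; less far the less uphill that next step is.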